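Only hydrogens sit on the reacting carbons of `[CH:7]#[N+:9][S-:3].[CH2:5]=[CH2:4]>>[CH:7]1=[N:9][S:3][CH2:4][CH2:5]1`. As drawn, from left to right, this step is a 1,3-dipolar cycloaddition of a nitrile sulfide to an alkene. The left side holds two molecules. `[CH:7]#[N+:9][S-:3]` is a chain of three non-hydrogen atoms: C7 at the carbon end bears one hydrogen and a triple bond to N9, N9 in the middle carries a formal plus charge, and S3 at the sulfur end carries a formal minus charge. `[CH2:5]=[CH2:4]` is the alkene, two methylene ends C4 and C5 joined by a double bond, with no substituent on either. The right side holds one molecule, `[CH:7]1=[N:9][S:3][CH2:4][CH2:5]1`, a five-membered ring with no formal charge on any atom. No drawn bond is gone outright. C5-C4 drops to a single bond. C7-N9, triple on the left, is drawn double on the right. The new bonds are C7-C5 and S3-C4, each joining an end of the chain to a methylene end of the alkene. Everything here is at B3LYP-D3(BJ)/def2-SVP in the gas phase, the geometries and harmonic frequencies too; both reaction energies are differences between the separate, relaxed molecules of the two sides, product side less reactant side; the class is one in which two molecules become one. This step has an electronic reaction energy of -48.1 kcal/mol; with zero-point energy it stands at -42.8 kcal/mol: a correction of +5.3 kcal/mol. The correction is a change in zero-point energy, the energy that every vibration keeps even at absolute zero: two molecules end as one, so free motion has turned into further vibrations, and the product side holds more zero-point energy. Across all classes, over 22,029 computed steps in which two molecules become one (none larger than 28 non-hydrogen atoms), the median of the corrections is +4.5 kcal/mol and four in five fall between +3.4 kcal/mol and +5.6 kcal/mol; where no class is known, add 4.5 kcal/mol to the electronic reaction energy and keep a margin of 1.1 kcal/mol. That margin comes from the classes counted, most of them cycloadditions, and holds less often outside them. Within the class, over 792 counted steps, the correction has its median at +3.8 kcal/mol; +3.3 kcal/mol to +4.6 kcal/mol holds four of five; the step told here stands over that range. The reaction energy with zero-point energy of a further step of this class is estimated by its electronic reaction energy plus 3.8 kcal/mol, the margin being 0.8 kcal/mol, that range's farthest reach from its median; neither margin says how accurate a reaction energy is at this level: each measures the spread of the correction. This step by the coarser rule: -43.6 kcal/mol, against -42.8 kcal/mol from the calculation, a gap of 0.8 kcal/mol, inside that rule's margin of 1.1 kcal/mol. The class's rule on this step: -48.1 kcal/mol plus 3.8 kcal/mol gives -44.3 kcal/mol, 1.5 kcal/mol from the computed -42.8 kcal/mol, outside the class's margin of 0.8 kcal/mol; on this step the rule by the count of molecules is the closer of the two.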